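The bonds to be made and broken are named by the atom labels of the reaction as drawn: `N#Cc1cccc([C:1]#[N+:8][CH2-:3])c1.Fc1cc(F)cc([C:7]#[N:4])c1>>N#Cc1cccc([C:1]2=[N:8][CH2:3][N:4]=[C:7]2c2cc(F)cc(F)c2)c1`. The step drawn here, read from left to right, is a 1,3-dipolar cycloaddition of a nitrile ylide to a cyano group. The left side holds two molecules. The nitrile ylide `[CH2-:3][N+:8]#[C:1]c1cccc(C#N)c1` is a chain of three atoms, C1, N8 and C3, in which N8 carries a formal positive charge and C3, a methylene end, carries a formal negative charge, leaving the molecule neutral overall. Its partner `[N:4]#[C:7]c1cc(F)cc(F)c1` is a benzonitrile whose cyano group consists of C7 and N4, with two fluorine atoms on the ring, each meta to that group. The right side holds one molecule, `N#Cc1cccc([C:1]2=[N:8][CH2:3][N:4]=[C:7]2c2cc(F)cc(F)c2)c1`, built around a five-membered ring of three carbon atoms and two nitrogen atoms. The ylide supplies C1, N8 and C3 to this ring, and the benzonitrile supplies C7 and N4. C1-C7 is a new bond between two carbons that each bear an aryl ring: the meta-cyanophenyl ring on C1 and the difluorophenyl ring on C7. C3-N4 is also new, and it joins the methylene end of the ylide to the nitrogen of the cyano group. Two bonds form and none breaks. C7-N4, a triple bond on the left, drops to a double bond, and the triple bond between carbon and nitrogen in the ylide is drawn double in the ring. In the product, N8 and C3 carry no formal charge, and C3 keeps its two hydrogen atoms. In this class two molecules become one; both reaction energies are differences between the separate, relaxed molecules of the two sides, product side less reactant side; energies, geometries and harmonic frequencies alike come from B3LYP-D3(BJ)/def2-SVP, gas phase. The correction of this step is +4.9 kcal/mol: its reaction energy is -62.1 kcal/mol in electronic energy and -57.2 kcal/mol with zero-point energy. Zero-point energy is what vibrations hold even at absolute zero, and the correction is its change from the reactant side to the product side; one molecule made from two has more vibrations than the two had together. Taking every class together, over 30,156 computed steps in which two molecules become one, none larger than 28 non-hydrogen atoms, the median correction is +4.5 kcal/mol, four in five from +3.4 kcal/mol to +5.6 kcal/mol; so the rule by the count of molecules reads, for a step of no known class: its electronic reaction energy plus 4.5 kcal/mol, with 1.1 kcal/mol as the margin. That margin comes from the classes counted, most of them cycloadditions, and holds less often outside them. Within the class, over 54 counted steps, the correction has its median at +5.3 kcal/mol; +5.0 kcal/mol to +5.9 kcal/mol holds four of five; the step told here stands under that range. For a further step of the class: add 5.3 kcal/mol to its electronic reaction energy to obtain the one with zero-point energy; margin 0.6 kcal/mol (how far that range reaches from its median: at least four in five of the counted steps stay within that margin); it is the correction's spread that the margin measures: how accurate the reaction energy is at this level is another matter. On this step the rule by the count of molecules gives -57.6 kcal/mol against -57.2 kcal/mol computed: 0.4 kcal/mol apart, inside the count's margin of 1.1 kcal/mol. Worked with the class's median, -62.1 kcal/mol plus 5.3 kcal/mol comes to -56.8 kcal/mol, which lies 0.4 kcal/mol from the computed -57.2 kcal/mol, inside the class's margin of 0.6 kcal/mol; of the two rules neither lands nearer; a step beyond the end of the class's range that lies nearer the median can still lie inside the class's margin, which is that range's longer side.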